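Student: When someone quotes the barrier of this cycloaddition, which number do they mean?

Tutor: Look at the bonds, then at the numbers. The diene `COC/[CH:9]=[CH:6]/[CH:1]=[CH2:2]` meets the aldehyde `C=C[CH:7]=[O:4]`. C9-C7 forms and C2-O4 forms. Inside the diene, C9-C6 drops to a single bond, C1-C2 drops to a single bond, and C6-C1 rises to a double bond. The carbonyl bond C7-O4 drops to a single bond. The outcome is `C=C[C@@H:7]1[C@H:9](COC)[CH:6]=[CH:1][CH2:2][O:4]1`, and at the transition state, which is endo, the reacting atoms form a ring of six atoms. There is one saddle point. How high does it stand, in which kind of energy, and counted from where?

A convention has to come before any value: barriers are counted from the separated molecules; unless something else is named they are given in electronic energy, in the gas phase, at ωB97M-V/def2-TZVP//B3LYP-D3(BJ)/def2-SVP. Under that convention the calculation finds a barrier in electronic energy above the separated molecules at ωB97M-V/def2-TZVP//B3LYP-D3(BJ)/def2-SVP in the gas phase that comes to 25.8 kcal/mol.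

Now walk through the kinds of energy. Zero-point energy is the vibrational energy that a molecule keeps even in its lowest quantum state. With it included, the same saddle point shows a barrier in electronic energy with zero-point energy above the separated molecules at ωB97M-V/def2-TZVP//B3LYP-D3(BJ)/def2-SVP in the gas phase that comes to 28.0 kcal/mol. The enthalpy comes next, as a barrier in enthalpy above the separated molecules at ωB97M-V/def2-TZVP//B3LYP-D3(BJ)/def2-SVP in the gas phase that comes to 26.9 kcal/mol. What does the free energy do to the number? The harmonic treatment yields a barrier in free energy (harmonic, 1 atm) above the separated molecules at ωB97M-V/def2-TZVP//B3LYP-D3(BJ)/def2-SVP in the gas phase that comes to 41.5 kcal/mol. The size of that step can also be read at the level of the geometry, where going from electronic energy to free energy (harmonic, 1 atm) at B3LYP-D3(BJ)/def2-SVP in the gas phase raises the barrier, counted from the separated molecules, by 15.6 kcal/mol. How are the low vibrational modes handled? Treating them after Grimme leads to a barrier in free energy (low modes after Grimme, 1 atm) above the separated molecules at ωB97M-V/def2-TZVP//B3LYP-D3(BJ)/def2-SVP in the gas phase that comes to 41.8 kcal/mol. Which standard state is meant? Changing it while keeping that treatment of the low modes leaves a barrier in free energy (low modes after Grimme, 1 M) above the separated molecules at ωB97M-V/def2-TZVP//B3LYP-D3(BJ)/def2-SVP in the gas phase that comes to 39.9 kcal/mol.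

From where else can the count begin? With the complex of the two partners as the second starting point, the calculation has a barrier in electronic energy above the complex of the two partners at ωB97M-V/def2-TZVP//B3LYP-D3(BJ)/def2-SVP in the gas phase that comes to 28.1 kcal/mol. In free energy, with the low modes after Grimme, the complex as zero brings a barrier in free energy (low modes after Grimme, 1 atm) above the complex of the two partners at ωB97M-V/def2-TZVP//B3LYP-D3(BJ)/def2-SVP in the gas phase that comes to 31.5 kcal/mol. How far apart do the two zeros lie at the level used for the geometry? There, counted from the complex of the two partners the barrier in electronic energy at B3LYP-D3(BJ)/def2-SVP in the gas phase is 4.2 kcal/mol higher than counted from the separated molecules. One caution: in a basis of this size each partner borrows the other's basis functions once the two are close, which lowers the complex and the transition state by a few kcal/mol against the separated molecules (basis-set superposition).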